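Start with what you can read straight off the drawing. In `Fc1ccc([C:2]#[N+:8][CH2-:7])cc1` the fluorophenyl ring sits on C2, a triple bond joins C2 to N8, and N8 carries the methylene end C7. C7 bears the formal negative charge and N8 the formal positive one. In `c1csc([C:6]#[CH:5])c1` the thienyl ring sits on C6, and C5 at the other end of the triple bond holds only a hydrogen. Each partner has two ends, one with a ring on it and one without.

How can they meet? There are two ways, and each makes two bonds. The substituted carbon at substituted carbon path is drawn as `Fc1ccc([C:2]#[N+:8][CH2-:7])cc1.c1csc([C:6]#[CH:5])c1>>Fc1ccc([C:2]2=[N:8][CH2:7][CH:5]=[C:6]2c2cccs2)cc1`: C2-C6 forms and C7-C5 forms, which puts the two rings on neighbouring carbons of the new ring in `Fc1ccc(C2=NCC=C2c2cccs2)cc1`. The substituted carbon at unsubstituted carbon path is drawn as `Fc1ccc([C:2]#[N+:8][CH2-:7])cc1.c1csc([C:6]#[CH:5])c1>>Fc1ccc([C:2]2=[N:8][CH2:7][C:6](c3cccs3)=[CH:5]2)cc1`: C2-C5 forms and C7-C6 forms, giving `Fc1ccc(C2=NCC(c3cccs3)=C2)cc1`, where the thienyl ring stands next to the methylene carbon.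

Which pairing would you pick from the drawing alone? The forecaster reasoned that C2 would bend and take on nucleophilic carbene-like character. The forecaster reasoned that the thienyl ring would leave the terminal carbon C5 as the more electrophilic end of the alkyne. It argued that C2 should pair with C5 and C7 with C6 on orbital grounds. The forecaster judged that the two aryl rings would be forced toward each other if C2 met C6. The forecaster expected that the substituted carbon at unsubstituted carbon path would have the lower barrier. The forecaster thought that the thienyl group would polarize the alkyne only mildly, and it guessed a figure for the gap to match.

To test this you need energies: the level is ωB97M-V/def2-TZVP//B3LYP-D3(BJ)/def2-SVP in the gas phase, the energies are given in electronic energy and a barrier is counted from the separated molecules, unless something else is named. The blind forecast that the substituted carbon at unsubstituted carbon path would have the lower barrier does not hold: the barrier in electronic energy above the separated molecules at ωB97M-V/def2-TZVP//B3LYP-D3(BJ)/def2-SVP in the gas phase on the substituted carbon at substituted carbon path, 6.5 kcal/mol, is lower than that on the substituted carbon at unsubstituted carbon path, 8.8 kcal/mol. On the size of the separation, the blind forecast of 2.0 kcal/mol for the gap by which the substituted carbon at unsubstituted carbon path would lie below the other, both barriers taken in electronic energy above the separated molecules at ωB97M-V/def2-TZVP//B3LYP-D3(BJ)/def2-SVP in the gas phase, came out 4.3 kcal/mol too large.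

Where does that leave the two paths? The substituted carbon at substituted carbon path is favoured over the substituted carbon at unsubstituted carbon path, of the paths computed, and the barrier in electronic energy above the separated molecules at ωB97M-V/def2-TZVP//B3LYP-D3(BJ)/def2-SVP in the gas phase of the substituted carbon at unsubstituted carbon path lies 2.3 kcal/mol above that of the substituted carbon at substituted carbon path.

Now walk each path up to its transition state. You need one convention for the bonds and atoms there: bond orders are Wiberg bond orders in the IAO basis and charges are IAO charges, at B3LYP-D3(BJ)/def2-SVP. How far have the new bonds come? C2-C6 stands at 15% of its change in bond order at the transition state of the substituted carbon at substituted carbon path, and C7-C5 stands at 23% of its change in bond order. Turn to the other pairing: C2-C5 stands at 21% of its change in bond order at the transition state of the substituted carbon at unsubstituted carbon path, and C7-C6 stands at 16% of its change in bond order. Where does that put the saddle point along each path? The transition state is early in both paths.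

And the charges on the two ends of the partner that carries the fluorophenyl ring? The two paths are about the same in the charge on C2 and the charge on C7, all at the transition state. Look then at the alkyne carbons, where you find C5 with a charge of -0.23 e at the transition state of the substituted carbon at substituted carbon path, beside C6 with a charge of -0.06 e. The other pairing has C5 with a charge of -0.21 e at the transition state of the substituted carbon at unsubstituted carbon path, beside C6 with a charge of -0.08 e.

Where do the two paths end? The reaction energy in electronic energy between the separate, relaxed molecules of the two sides at ωB97M-V/def2-TZVP//B3LYP-D3(BJ)/def2-SVP in the gas phase on the substituted carbon at unsubstituted carbon path, -98.1 kcal/mol, is lower than that on the substituted carbon at substituted carbon path, -95.2 kcal/mol.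

And with the method that supplied the geometries? The barrier in electronic energy above the separated molecules at B3LYP-D3(BJ)/def2-SVP in the gas phase on the substituted carbon at substituted carbon path, 3.0 kcal/mol, is lower than that on the substituted carbon at unsubstituted carbon path, 5.1 kcal/mol.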